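The question is what the barrier of the step `CC(=O)[C:9]#[N+:8][N-:2]C.c1csc([C:4]#[CH:7])c1>>CC(=O)[c:9]1[n:8][n:2](C)[cH:7][c:4]1-c1cccs1` actually is, given that one and the same saddle point can be quoted as several different numbers, all of them correct.

Two bonds have to be made, C9-C4 and N2-C7, and both of them join the two partners. In `C[N-:2][N+:8]#[C:9]C(C)=O`, C9 carries the acetyl group and is triple-bonded to N8, N8 bears the formal positive charge, and N2 bears the formal negative charge and the methyl group. In `[CH:7]#[C:4]c1cccs1`, C4 carries the thiophene ring and is triple-bonded to C7, the terminal carbon with its hydrogen. The drawn reactants hold C9-N8 and C4-C7 as triple bonds, and both of these stand as ring bonds in `CC(=O)[c:9]1[n:8][n:2](C)[cH:7][c:4]1-c1cccs1`, where C9, N8, N2, C7 and C4 make up a ring of five atoms. All atoms of both partners end up in the product. As drawn, from left to right, this step is a 1,3-dipolar cycloaddition of a nitrile imine to an alkyne.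

The open questions are these. How high does the saddle point stand over the complex of the two partners? How far does that height move when other levels are applied to the same geometries? How far does it move when a continuum replaces the isolated molecules? And where does the step lead in energy?

Here the level is ωB97M-V/def2-TZVP//B3LYP-D3(BJ)/def2-SVP in the gas phase, energies are told in electronic energy and a barrier is measured from the complex of the two partners, save where something else is named. The calculation gives a 16.0 kcal/mol barrier above the complex of the two partners, in electronic energy at ωB97M-V/def2-TZVP//B3LYP-D3(BJ)/def2-SVP in the gas phase. That value is the reference for everything below.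

Now the level of theory: the structures stay as they are, and only the energy evaluation changes. One set of structures, the saddle point and the minima on both sides as optimised at B3LYP-D3(BJ)/def2-SVP, gives a barrier in electronic energy above the complex of the two partners in the gas phase of 14.8 kcal/mol at B3LYP-D3(BJ)/def2-SVP, 17.6 kcal/mol at M06-2X/6-311+G(d,p), 16.7 kcal/mol at M06-2X/6-31G(d), 18.5 kcal/mol at ωB97X-D/def2-TZVP and 16.0 kcal/mol at ωB97M-V/def2-TZVP. Three of these values can be set directly against the value from the level that produced the geometries. First, set against B3LYP-D3(BJ)/def2-SVP, M06-2X/6-311+G(d,p)//B3LYP-D3(BJ)/def2-SVP raises the barrier, counted from the complex of the two partners, by 2.8 kcal/mol; both barriers are in electronic energy in the gas phase. Next, set against B3LYP-D3(BJ)/def2-SVP, M06-2X/6-31G(d)//B3LYP-D3(BJ)/def2-SVP raises the barrier, counted from the complex of the two partners, by 1.9 kcal/mol; both barriers are in electronic energy in the gas phase. Then, set against B3LYP-D3(BJ)/def2-SVP, ωB97X-D/def2-TZVP//B3LYP-D3(BJ)/def2-SVP raises the barrier, counted from the complex of the two partners, by 3.7 kcal/mol; both barriers are in electronic energy in the gas phase.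

The medium comes last, and four continuum treatments stand ready for it: two solvents, each under two models. With the first treatment, at B3LYP-D3(BJ)/def2-SVP, in electronic energy, a conductor-like polarizable continuum model of acetonitrile in place of the gas phase moves the barrier, counted from the complex of the two partners, by 0.7 kcal/mol: the two values count as about the same. With the second, at B3LYP-D3(BJ)/def2-SVP, in electronic energy, the SMD (solvation model based on density) continuum model of acetonitrile in place of the gas phase moves the barrier, counted from the complex of the two partners, by 0.5 kcal/mol: the two values count as about the same. Turning to the third, at B3LYP-D3(BJ)/def2-SVP, in electronic energy, a conductor-like polarizable continuum model of toluene in place of the gas phase moves the barrier, counted from the complex of the two partners, by 0.4 kcal/mol: the two values count as about the same. With the fourth, at B3LYP-D3(BJ)/def2-SVP, in electronic energy, the SMD (solvation model based on density) continuum model of toluene in place of the gas phase moves the barrier, counted from the complex of the two partners, by 0.0 kcal/mol: the two values count as about the same.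

Where the step leads is the last point. The step ends in a reaction energy that comes to -102.5 kcal/mol between the minima at the two ends of the path, in electronic energy at B3LYP-D3(BJ)/def2-SVP in the gas phase. The calculation adds a reaction energy that comes to -106.1 kcal/mol between the minima at the two ends of the path, in electronic energy at ωB97M-V/def2-TZVP//B3LYP-D3(BJ)/def2-SVP in the gas phase.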